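In which ring of atoms do the bonds change in `[H]/N=[CH:1]\C.C=[C:7](C)[NH:9]N>>[H]/N=[C:1](\C)[C:7](=C)C.N[NH2:9]`?

The steps classed with this one are steps that start from two molecules, taken from a public data set and computed anew; they share one pattern of bonds with it: a carbon-carbon bond forms, a hydrogen-nitrogen bond forms, a carbon-hydrogen bond breaks and a carbon-nitrogen bond breaks. For the class it counts which bonds change and which of them share an atom, nothing else in the molecules; no member has more than 10 non-hydrogen atoms.

Which atoms make up that ring? At the saddle point the reacting atoms form a ring of four: C1, H1, N9 and C7.

What does each molecule bring to it? One molecule is an imine. Its carbon C1 carries a methyl group and H1, and it is double-bonded to a nitrogen that bears one hydrogen. The other molecule is a hydrazine with an alkenyl group on one nitrogen. Its nitrogen N9 bears one hydrogen and an amino group, and it is bonded to C7. That carbon carries a methyl group and a double bond to a methylene end.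

Which bonds change? Within the imine, C1-H1 breaks. Within the hydrazine, N9-C7 breaks. Between the two molecules, C7-C1 forms, joining carbon to carbon, and N9-H1 forms, joining nitrogen to hydrogen.

What is new in the products? In the carbon product, C1 bears C7 in place of H1, and C7 bears C1 in place of N9. The other product is hydrazine itself, with the former H1 now on N9.

One level throughout, B3LYP-D3(BJ)/def2-SVP, gas phase, geometries and harmonic frequencies included; in this class two molecules meet at the saddle point; each barrier is taken from the separated molecules. The energy that vibrations keep at absolute zero, the zero-point energy, differs between starting point and saddle point: that difference is added to the electronic barrier. This step's barrier goes from 66.5 kcal/mol in electronic energy to 66.6 kcal/mol with zero-point energy: by +0.1 kcal/mol. In the 130 steps counted for this class the median correction is -1.6 kcal/mol, four in five from -2.6 kcal/mol to -0.4 kcal/mol; this step's correction lies over that range. With 1.6 kcal/mol taken off, the electronic barrier met the barrier with zero-point energy within 1.2 kcal/mol in at least four of five counted steps; the same serves for a further step of the class. The rule's answer for this step is 64.9 kcal/mol, the calculated barrier 66.6 kcal/mol; they part by 1.7 kcal/mol: outside the margin.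

How often such an estimate holds was counted on some computed cases of the class; for further cases it may hold less often.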